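Here is the step on the board today: `CC[C:8](C)=[N+:6]=[N-:4].N#CC[CH:3]=[CH2:5]>>CC[C@:8]1(C)[N:6]=[N:4][C@H:3](CC#N)[CH2:5]1`. What sits on the reacting atoms? Start with the diazo compound, `CC[C:8](C)=[N+:6]=[N-:4]`. Its carbon C8 carries two alkyl groups, one methyl and one ethyl, and no hydrogen. Bonded to C8 stands N6, which bears the formal positive charge, and beyond it N4, the end of the chain, which bears the formal negative charge. Now turn to the alkene, `[CH2:5]=[CH:3]CC#N`. You can see that its two reacting atoms differ: C5 is a methylene end with two hydrogens, while C3 has one hydrogen and one substituent, a cyanomethyl group. Where is the cyano group, then? A methylene carbon stands between it and C3. On the right of the arrow you find `CC[C@@]1(C)C[C@@H](CC#N)N=N1`, a molecule with one ring.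

As drawn, from left to right, this step is a 1,3-dipolar cycloaddition of a diazo compound to an alkene.

Which bonds change? Two new bonds form, and they join the two molecules. C8-C5 forms between the dialkyl carbon of the diazo compound and the methylene end of the alkene. N4-C3 forms between the end nitrogen and the carbon that bears the cyanomethyl group. And the old multiple bonds? C8-N6 drops to a single bond, and C5-C3 drops to a single bond. Does anything break? No bond breaks as drawn: every pair of atoms joined in the reactants stays joined in the product. N6 and N4 are joined by a double bond in the product, and the formal charges they bear in the diazo compound are gone.

What does the product carry? Read around its ring: C8, N6, N4, C3, C5, and back to C8. You count a five-membered ring. C8 now holds four different neighbours: methyl, ethyl, N6 and C5. C3 also holds four different neighbours: hydrogen, the cyanomethyl group, N4 and C5. Both are drawn as stereocentres. The methyl, ethyl and cyano groups come through as they were. At the saddle point, the reacting atoms C8, N6, N4, C3 and C5 form a ring of five atoms.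

At B3LYP-D3(BJ)/def2-SVP in the gas phase: electronic energies, counted from the complex of the two partners; a bond's progress is the share made of its change in Wiberg bond order between the path's two ends. 12.3 kcal/mol is the barrier, -30.5 kcal/mol the reaction energy. The saddle point in numbers: C8-C5 2.23 Å (bond order 0.35) and N4-C3 2.31 Å (bond order 0.28). At the saddle point the two forming bonds have come 32% of their way on the mean; its class, 657 steps computed alike, has a median of 34%, with eight of ten from 27% to 39%: this step lies inside that span. Halved at the median of their reaction energies, -23.3 kcal/mol, these steps show a median of 32% at the saddle points of the more downhill half and of 37% in the other half: in this class the bonds have come less far at the saddle points of the more downhill steps; this step is of the more downhill half. Over 87 classes computed alike the classes' saddle points lie at a median of 27% in the most downhill third of the classes, by their median reaction energies (-107.9 kcal/mol to -31.5 kcal/mol), of 39% in the middle third and of 51% in the third at the uphill end (-9.5 kcal/mol to +39.7 kcal/mol); this step's class, at -23.3 kcal/mol, stands in the middle third; for related steps textbooks know this direction, the more downhill the earlier the saddle point, as the Hammond postulate. Within 7 points of the median of this step's class: there lie eight of ten or more of its steps, and so much a next step of the class has to allow for; less far the more downhill that next step is. For steps of this kind the more reliable ωB97M-V/def2-TZVP puts the reaction energy about 8 kcal/mol lower than B3LYP-D3(BJ)/def2-SVP does, which would make it about -38 kcal/mol for this step. At ωB97M-V/def2-TZVP the median reaction energy for this step's class would be about -31 kcal/mol in place of -23.3 kcal/mol.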